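In the step `c1cc([C:7]#[N+:2][S-:4])ccc1C1CC1.Br[C:9]#[CH:5]>>Br[c:9]1[s:4][n:2][c:7](-c2ccc(C3CC3)cc2)[cH:5]1`, C7 carries a benzene ring with a cyclopropyl group at its para position, and N2 stands between C7 and a terminal sulfur, S4. As drawn, N2 bears the formal positive charge and S4 the formal negative charge. The partner is a short alkyne with bromine on C9 and hydrogen on C5. The step drawn here, read from left to right, is a 1,3-dipolar cycloaddition of a nitrile sulfide to an alkyne.

Two bonds form, C7-C5 and S4-C9. The product `Br[c:9]1[cH:5][c:7](-c2ccc(C3CC3)cc2)[n:2][s:4]1` has a five-membered ring. Bromine stays on C9, next to S4, and the benzene ring stays on C7, next to C5 and N2. Both triple bonds of the reactants are gone from the drawing of this ring.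

The saddle point of this step and the minima on both sides were optimised at B3LYP-D3(BJ)/def2-SVP in the gas phase. Two further levels, M06-2X/6-31G(d) and M06-2X/def2-TZVP, enter as single points on those geometries. What is open can be put as questions. How high does the barrier stand at the geometry's own level? What does each single-point level give for the barrier and for the reaction energy? How far does each barrier lie from the one at the geometry's own level?

Barriers are counted from the separated molecules; unless something else is named they are given in electronic energy, in the gas phase, at B3LYP-D3(BJ)/def2-SVP. For the optimised step, the calculation gives a barrier of 8.1 kcal/mol in electronic energy above the separated molecules at B3LYP-D3(BJ)/def2-SVP in the gas phase. Between reactants and product stands a -83.5 kcal/mol reaction energy in electronic energy between the separate, relaxed molecules of the two sides at B3LYP-D3(BJ)/def2-SVP in the gas phase.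

Next come the single points, beginning with M06-2X/6-31G(d). For the step, the calculation now has a barrier of 12.4 kcal/mol in electronic energy above the separated molecules at M06-2X/6-31G(d)//B3LYP-D3(BJ)/def2-SVP in the gas phase. The two sides of the reaction are separated by a -85.7 kcal/mol reaction energy in electronic energy between the separate, relaxed molecules of the two sides at M06-2X/6-31G(d)//B3LYP-D3(BJ)/def2-SVP in the gas phase. In electronic energy in the gas phase, the change from B3LYP-D3(BJ)/def2-SVP to M06-2X/6-31G(d)//B3LYP-D3(BJ)/def2-SVP raises the barrier, counted from the separated molecules, by 4.3 kcal/mol.

The remaining level is M06-2X/def2-TZVP. Here the step carries a barrier of 13.8 kcal/mol in electronic energy above the separated molecules at M06-2X/def2-TZVP//B3LYP-D3(BJ)/def2-SVP in the gas phase. Reactants and product stand apart by a -82.7 kcal/mol reaction energy in electronic energy between the separate, relaxed molecules of the two sides at M06-2X/def2-TZVP//B3LYP-D3(BJ)/def2-SVP in the gas phase. In electronic energy in the gas phase, the change from B3LYP-D3(BJ)/def2-SVP to M06-2X/def2-TZVP//B3LYP-D3(BJ)/def2-SVP raises the barrier, counted from the separated molecules, by 5.7 kcal/mol.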